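Let us start with what stands on the board. One partner is `CCOC=O`, with labels `C[CH2:8]O[CH:9]=[O:1]`; the other is `CC#N`, with labels `C[C:2]#[N:3]`. In the ester, C9 is the formyl carbon: it carries a hydrogen, the doubly bonded oxygen O1 and the ester oxygen. That ester oxygen leads on to C8, which carries a methyl group and the hydrogen H8. In the nitrile, C2 bears a methyl group and is triply bonded to N3. The product is `[H]/[N:3]=[C:2](/C)[O:1][CH:9]1O[CH:8]1C`. Reading across, C2-O1 forms, N3-H8 forms and C9-C8 forms, while C8-H8 breaks. C8 and C9 are already bridged by the ester oxygen, so the new carbon-carbon bond closes a three-membered ring in the drawn product. The reacting atoms themselves make a ring of six at the transition state.

What would we say with only these drawings in hand? The forecaster reasoned that the ester oxygen should be a poor nucleophile and the nitrile carbon a poor electrophile. It mistook H8, which is α to the ester oxygen, for an unactivated alkyl hydrogen, and it reasoned that the small ring should be costly to build. Asking for all of this in a single event should, in the forecaster's view, give a barrier above the range of ordinary pericyclic steps. The forecaster thought that the push of O1 onto C2 would make N3 more basic and C9 more cationic. Ring closure should then trail, since it would need C8 freed of its hydrogen and C9 freed of its double bond. The forecaster concluded that the transition state would be late, because the ring closure was thought to be the most expensive part. It expected a first stage of addition and hydrogen transfer, and it expected a second stage of ring closure past the same saddle.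

Now we walk along the path, and two conventions come before any number. On energies, barriers are counted from the complex of the two partners; unless something else is named they are given in electronic energy, in the gas phase, at B3LYP-D3(BJ)/def2-SVP. On bonding, by bond order is meant the Wiberg bond order in the IAO basis, by charge the IAO charge.

We look at the reactant end of the stretch and ask where the four bonds of interest stand. There, 2% into the stretch of the path in which the bonds change, the electronic energy at B3LYP-D3(BJ)/def2-SVP in the gas phase stands at 26.3 kcal/mol above the complex of the two partners; C9-C8 is 2.15 Å long (bond order 0.04), N3-H8 is 1.81 Å long (0.07), C2-O1 is 2.38 Å long (0.03), C8-H8 is 1.09 Å long (0.86).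

Next we go to the top of the profile and look again at the same four bonds, the hydrogen between C8 and N3 above all. At that point, 56% into that stretch the energy stands at 69.2 kcal/mol; C9-C8 is 1.76 Å long (bond order 0.50), N3-H8 is 1.24 Å long (0.51), C2-O1 is 1.96 Å long (0.32), C8-H8 is 1.48 Å long (0.31).

How high is the top? The path's own level has a 69.2 kcal/mol barrier in electronic energy above the complex of the two partners at B3LYP-D3(BJ)/def2-SVP in the gas phase. A single point on the same geometry yields a 72.4 kcal/mol barrier in electronic energy above the complex of the two partners at ωB97M-V/def2-TZVP//B3LYP-D3(BJ)/def2-SVP in the gas phase. On the height, the blind forecast of 72.0 kcal/mol for the barrier in electronic energy above the complex of the two partners at B3LYP-D3(BJ)/def2-SVP in the gas phase lies 2.8 kcal/mol over the calculated value.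

Where does the saddle lie among the bond changes? The blind forecast that the transition state would be late does not hold: judged by how far the bond changes have come, the transition state is central.

Then the hydrogen's departure and the ring closure at C8: along the path C8-H8 and C9-C8 change together. As for the oxygen's attack set against the ring closure, the blind forecast that C2-O1 would change before C9-C8 along the path has the numbers leaning against it: they put C9-C8 ahead at the transition state, though not by enough on every measure for a firm call.

That leaves the shape of the profile. The forecast that the path would run in two stages does not hold: the path runs in one stage.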